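Start where the two partners still lie side by side as a complex and every bond is as drawn. One partner is `C[C:1]#[N+:2][O-:3]`, a chain of three atoms, C1, N2 and O3, with a methyl group on C1, a positive formal charge on N2 and a negative one on O3. The other is `O=[N+]([O-])/[CH:4]=[CH:8]/C1CC1`, an alkene in which C4 carries the nitro group and C8 carries the cyclopropyl ring. The product is `C[C:1]1=[N:2][O:3][C@@H:8](C2CC2)[C@@H:4]1[N+](=O)[O-]`, a ring of five atoms made up of C1, N2, O3, C8 and C4.

Reading the drawings against each other gives the list of changes. C1-C4 forms and O3-C8 forms, so two new bonds close the ring. C1-N2 drops to a double bond, and C4-C8 drops to a single bond. At the saddle point the reacting atoms form a ring of five atoms.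

That leaves the questions a chemist wants answered. How is the path built? Where on it does the transition state lie? How high is the climb? And how do the carbon-carbon and the carbon-oxygen bond stand relative to each other at the top?

Two conventions come before any number. For the bonds, bond orders are Wiberg bond orders in the IAO basis and charges are IAO charges. For the energies, energies are given in electronic energy at B3LYP-D3(BJ)/def2-SVP in the gas phase, unless something else is named, and a barrier is counted from the complex of the two partners.

On the build of the path, the path has a single stage.

Now walk along it. The thing to look at on the way up is the pair of gaps across which the ring has to close, from C1 to C4 and from O3 to C8. In the calculation, at 24% of the stretch of the path in which the bonds change the electronic energy at B3LYP-D3(BJ)/def2-SVP in the gas phase is 15.5 kcal/mol above the complex of the two partners, with C1-C4 at 2.39 Å (bond order 0.13), O3-C8 at 2.31 Å (0.16).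

Next comes the top itself. As for its place, the transition state lies at 38% of the stretch of the path in which the bonds change. In terms of the bonds, judged by how far the bond changes have come, the transition state is early. Which of the two new bonds has come further there? The computed bond orders say that O3-C8 and C1-C4 are about equally far along at the transition state.

How high is that top? The path's own level gives a barrier of 17.7 kcal/mol in electronic energy above the complex of the two partners at B3LYP-D3(BJ)/def2-SVP in the gas phase. A single-point energy on the same geometries gives a barrier of 18.9 kcal/mol in electronic energy above the complex of the two partners at ωB97M-V/def2-TZVP//B3LYP-D3(BJ)/def2-SVP in the gas phase.

Beyond the top each new bond has a midpoint of its own. For the carbon-carbon bond, C1-C4 reaches half of its change at 51% of the stretch of the path in which the bonds change. For the carbon-oxygen bond, O3-C8 reaches half of its change at 55% of that stretch.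

What remains is the product side, where the same two distances and their bond orders are again the things to read, along with where the energy stands against the starting complex. On that side, at 76% of the stretch of the path in which the bonds change the electronic energy at B3LYP-D3(BJ)/def2-SVP in the gas phase is 3.0 kcal/mol below the complex of the two partners, with C1-C4 at 1.73 Å (bond order 0.82), O3-C8 at 1.87 Å (0.65).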